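`c1ccc([C:2]([O:7][CH2:8][CH:1]=[CH2:4])=[CH2:9])cc1`

The bonds of this reaction change within a ring of six atoms, which runs C9, C2, O7, C8, C1, C4 and back to C9 and has the shape of a boat at the saddle point. The reactant is the ether `C=CCOC(=C)c1ccccc1`; with its reacting atoms labelled, it reads `c1ccc([C:2]([O:7][CH2:8][CH:1]=[CH2:4])=[CH2:9])cc1`. The oxygen O7 links two carbon fragments. On one side stands C2, which carries the phenyl group and is doubly bonded to the methylene end C9. On the other side stands the methylene carbon C8, joined to C1, a carbon with one hydrogen, and C1 is doubly bonded to the methylene end C4. The phenyl group is the one substituent on the six atoms of the ring; every remaining position on C9, C8, C1 and C4 holds hydrogen. The whole change is written `c1ccc([C:2]([O:7][CH2:8][CH:1]=[CH2:4])=[CH2:9])cc1>>c1ccc([C:2](=[O:7])[CH2:9][CH2:4][CH:1]=[CH2:8])cc1`. In this step, the new bond C9-C4 forms and O7-C8 breaks. C2-O7 rises to a double bond, and so does C8-C1. C9-C2 drops to a single bond, and so does C1-C4. The product is the ketone `C=CCCC(=O)c1ccccc1`, labelled `c1ccc([C:2](=[O:7])[CH2:9][CH2:4][CH:1]=[CH2:8])cc1`. C2 is now the carbonyl carbon, with O7 as its oxygen, and the phenyl group stays on it. From C2 a chain runs through the methylene groups C9 and C4 to C1, which is doubly bonded to C8, now the methylene end of the chain. Each of the carbons C9, C4, C1 and C8 keeps the hydrogens it has in the reactant.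

A card of this reaction's class is counted over 45 reactions that we have computed ourselves, each with a path that joins its two ends; each is, as drawn, a Claisen-type [3,3]-sigmatropic rearrangement of an allyl vinyl or allyl aryl ether, sulfide or amine; all of them are computed here along the path that passes through a boat-shaped saddle point, and start from an allyl vinyl ether with at most one group, at position 2. A barrier counts from the minimum at the reactant end of the path; all energies are electronic, at ωB97M-V/def2-TZVP//B3LYP-D3(BJ)/def2-SVP in the gas phase. From 26.7 kcal/mol to 35.8 kcal/mol run the middle eight tenths of the card's barriers; the median of all is 33.2 kcal/mol. How far such an estimate carries, the members show: left out in turn and given the median of the others, they are missed by 2.0 kcal/mol on the mean; for 62% of them the estimate lies within two kcal/mol. This reaction's own estimate, made without it, is 33.2 kcal/mol. The barrier from the calculation itself is 33.0 kcal/mol. This barrier lies inside the span in which eight of ten of the card's barriers lie. The estimate is 0.2 kcal/mol too high; this miss is smaller than the card's mean error, 2.0 kcal/mol. At the saddle point, for C9-C4 eight of ten of the card's reactions have 2.39 Å to 2.53 Å, the card estimates 2.40 Å, and the calculation gives 2.39 Å; for O7-C8 eight of ten of the card's reactions have 1.92 Å to 1.97 Å, the card estimates 1.94 Å, and the calculation gives 1.93 Å. As judged by how far its bonds have changed, the saddle point is central.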